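`C[SiH:6](C)[CH2:7]/[CH:8]=[CH:2]/C(F)(F)F>>C[SiH:6](C)[C@H:2](C(F)(F)F)[CH:8]=[CH2:7]`

`CC(C)C/[CH:2]=[CH:8]/[CH2:7][SiH:6](C)C>>CC(C)C[C@H:2]([CH:8]=[CH2:7])[SiH:6](C)C`

Read from left to right, both reactions drawn here are of one class: each is a 1,3-silyl shift of an allylsilane.

The trifluoromethyl member and the isobutyl member share the same working end: a silicon atom, Si6, carrying two methyl groups and one hydrogen, is joined to the methylene carbon C7, and C7 is joined to the alkene carbon C8, which is double-bonded to C2. The double bond is drawn trans in both starting materials. In both reactions Si6-C2 forms and Si6-C7 breaks, so the silicon leaves one end of the three-carbon allyl unit and ends up on the other. C7-C8 rises to a double bond and C8-C2 drops to a single bond. One thing differs between the two members: the group on C2. The trifluoromethyl member has a carbon bearing three fluorines there. The isobutyl member has a four-carbon group there, attached through its methylene carbon. Either way, the changed group sits directly on C2, the atom that gains the bond to silicon. In each product, C2 carries the silyl group, one hydrogen, the member's own group and a vinyl group made up of C8 and C7.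

No lower barrier is named where the two lie within 1.0 kcal/mol; all barriers here are electronic energies in the gas phase; the geometries come from B3LYP-D3(BJ)/def2-SVP for both levels; a barrier means, for both members, the height above the reactant at its lowest located minimum. The trifluoromethyl member's barrier stands at 46.5 kcal/mol and the isobutyl member's at 47.7 kcal/mol at M06-2X/def2-TZVP; between the two lies a gap of 1.2 kcal/mol, the trifluoromethyl member being the lower. At ωB97M-V/def2-TZVP the barrier is 47.5 kcal/mol for the trifluoromethyl member and 48.9 kcal/mol for the isobutyl member, a gap of 1.4 kcal/mol with the trifluoromethyl member as the lower. Set against M06-2X/def2-TZVP, ωB97M-V/def2-TZVP moves the trifluoromethyl member's barrier by +1.0 kcal/mol and the isobutyl member's by +1.2 kcal/mol; taken as the isobutyl member's barrier less the trifluoromethyl member's, the gap is +1.2 kcal/mol at M06-2X/def2-TZVP and +1.4 kcal/mol at ωB97M-V/def2-TZVP, a move of 0.2 kcal/mol. For the 245 pairs counted in this class, which 186 reactions make up, a gap moves by 0.2 kcal/mol in the median where a barrier moves by 1.4 kcal/mol (sizes alone), and by 0.6 kcal/mol or less in eight pairs of ten; the order that is called at M06-2X/def2-TZVP, in 153 pairs, stands at ωB97M-V/def2-TZVP in 140, is turned round in none and is too close to call in 13; this pair is among those counted. For a further pair of this class, the gap at ωB97M-V/def2-TZVP is usually found within 0.6 kcal/mol of the gap at M06-2X/def2-TZVP; against a gap's 0.2 kcal/mol, a barrier's own median move is 1.4 kcal/mol: twice as much or more; what is counted is how the change of level carries through a pair, not the error of either level. Worked on this pair: a move of 0.2 kcal/mol, within the 0.6 kcal/mol that eight of ten keep; and the order stands: the lower barrier is the trifluoromethyl member's at M06-2X/def2-TZVP and at ωB97M-V/def2-TZVP.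

How often such an estimate holds was counted on some computed cases of the class; for further cases it may hold less often.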